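On seeing `O=[CH:9][C:8](=O)[NH:4]CO>>O=[C:8]=[N:4]CO.O=[CH2:9]`, the forecaster thought of one molecule falling apart into two. The drawing is worth reading slowly. The reactant carries two carbonyl groups side by side: C8 is the amide carbon, joined to N4, and C9 is a formyl carbon with its own hydrogen. N4 bears H4 and a hydroxymethyl group. Across the arrow, H4 has left N4 and sits on C9, so C9-H4 forms and N4-H4 breaks. C8-C9 breaks as well, and N4-C8 rises to a double bond. That leaves two products, `O=C=NCO` and `C=O`.

The forecaster reasoned that H4 would have to cross from N4 to C9 through a tight ring of the four atoms N4, C8, C9 and H4. It argued that a hydrogen shift of this sort would be strongly constrained. The hydrogen should have a long way to travel, and the new carbon-hydrogen bond should be bent well away from its ideal shape. The forecaster assumed that the lone pair on N4 would be only partly available while N4-H4 was still breaking. The forecaster inferred a figure for the barrier from these constraints.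

The forecaster thought the transition state should be late. It reasoned that the step should be uphill because the carbon-carbon cleavage would find no strong new bonding to make up for it until the end product was formed. The saddle point should therefore look like the products. C8-C9 should be stretched at that point and N4-H4 should be on its way to breaking. A length for each of these two bonds was guessed on that basis.

Now to the calculation, beginning with the height of the climb. For everything on energy here, energies are given in electronic energy at ωB97M-V/def2-TZVP//B3LYP-D3(BJ)/def2-SVP in the gas phase, unless something else is named, and a barrier is counted from the minimum at the reactant end of the path. For this fragmentation the calculation finds a barrier of 93.9 kcal/mol in electronic energy above the minimum at the reactant end of the path at ωB97M-V/def2-TZVP//B3LYP-D3(BJ)/def2-SVP in the gas phase. The blind forecast of 62.0 kcal/mol for the barrier in electronic energy above the minimum at the reactant end of the path at ωB97M-V/def2-TZVP//B3LYP-D3(BJ)/def2-SVP in the gas phase was 31.9 kcal/mol too low. Beside that climb stands a 17.5 kcal/mol reaction energy in electronic energy between the minima at the two ends of the path at ωB97M-V/def2-TZVP//B3LYP-D3(BJ)/def2-SVP in the gas phase.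

Where do the bonds stand at the top? Take the carbon-carbon bond to begin with, since the molecule comes apart there. The optimised structures have a C8-C9 distance of 1.53 Å at the reactant end of the path and then a C8-C9 distance of 2.02 Å at the transition state. The forecast of 2.10 Å for C8-C9 was 0.08 Å too long, which counts as a hit. The hydrogen's old bond comes next, with an N4-H4 distance of 1.02 Å at the reactant end of the path and then an N4-H4 distance of 1.33 Å at the transition state. The forecast of 1.35 Å for N4-H4 was 0.02 Å too long, which counts as a hit. On the receiving side the path has a C9-H4 distance of 1.43 Å and then a C9-H4 distance of 1.11 Å at the product end of the path.

Lengths alone tell a chemist only part of the story, so the next question is how far each bond has come. The bond orders are of Wiberg's kind, in the IAO basis and the charges are IAO charges, at B3LYP-D3(BJ)/def2-SVP. The saddle point carries a bond order of 0.34 for C9-H4 at the transition state, a bond order of 0.36 for N4-H4 and a bond order of 0.33 for C8-C9. Alongside them stands a bond order of 1.52 for N4-C8. The bond order of N4-H4 at the transition state, 0.36, and that of C8-C9, 0.33, are about the same.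

The charges on the two carbons and on the nitrogen are worth a look too. The formyl end shows 0.23 e on C9 at the reactant end of the path and then 0.05 e on C9 at the transition state. The amide carbon has 0.37 e on C8 at the reactant end of the path and then 0.45 e on C8 at the transition state. The nitrogen has -0.32 e on N4 at the reactant end of the path and then -0.40 e on N4 at the transition state.

Back to the bonds, now counted as a share of their whole change. C9-H4 stands at 37% of its change in bond order. Beside it, N4-H4 stands at 59% of its change in bond order, and C8-C9 stands at 64% of its change in bond order. The path runs in one stage, and the saddle point has a synchronicity of 0.85 at the transition state. On average the three forming and breaking bonds stand at 53% of their change in bond order at the transition state. As to the look of the saddle point, the blind forecast that the transition state would be late does not hold: the saddle point is central.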